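Let us start at the reactant end, with both partners drawn intact on the board and every bond as the structures show it. On the left we have `C=C/[CH:8]=[N+:7](/C)[O-:1]`. O1 carries the formal negative charge, N7 the formal positive charge and a methyl group, and C8 is double bonded to N7 and bears a vinyl group. On the right we have `N#CC[CH:4]=[CH2:6]`. Here C4 and C6 share a double bond, C6 is the terminal methylene end, and C4 holds the methylene group that leads to the cyano group.

The product is `C=C[C@H:8]1[N:7](C)[O:1][C@@H:4](CC#N)[CH2:6]1`, a ring of five atoms as drawn, made of C8, N7, O1, C4 and C6. Reading across the arrow, two bonds are new. C8-C6 forms, and O1-C4 forms. C8-N7 drops to a single bond, and C6-C4 drops to a single bond. The vinyl group and the cyano group pass through untouched as drawn. In the transition state the reacting atoms form a ring of five atoms, and the arrangement we follow is the exo one.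

That leaves us with questions we can write in the corner of the board. Where along the path does the transition state lie? How long are the two new bonds there, and how far has each of them come? Does the path run through in one go or pause somewhere? How high is the barrier?

We need two conventions for the walk. For the bonds, by bond order is meant the Wiberg bond order in the IAO basis, by charge the IAO charge. For the energies, what follows is electronic energy at B3LYP-D3(BJ)/def2-SVP in the gas phase wherever nothing else is named, with each barrier counted from the complex of the two partners.

Now we walk. Our eyes go to the two gaps, carbon to carbon and oxygen to carbon, at a point on the reactant side of the stretch. In the calculation, at 26% of the stretch of the path in which the bonds change the electronic energy at B3LYP-D3(BJ)/def2-SVP in the gas phase is 10.8 kcal/mol above the complex of the two partners, with C8-C6 at 2.50 Å (bond order 0.12), O1-C4 at 2.30 Å (0.13).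

Next we keep watching the same two gaps and move on to the top of the profile. As to where that top is, the transition state comes at 53% of the stretch of the path in which the bonds change. For the geometry at that place, at 53% of the stretch of the path in which the bonds change the electronic energy at B3LYP-D3(BJ)/def2-SVP in the gas phase is 16.7 kcal/mol above the complex of the two partners, with C8-C6 at 2.16 Å (bond order 0.41), O1-C4 at 2.05 Å (0.38).

What do we make of the position of this saddle point? The computed bond changes speak here: judged by how far the bond changes have come, the transition state is central.

How do the two new bonds stand against each other at that point? On this the computed structure says that at the transition state, C8-C6 and O1-C4 are about equally far along.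

Is there a pause anywhere between the two ends? Following the profile from end to end, the path runs in one stage.

That brings us to the height. The path we have just walked shows a 16.7 kcal/mol barrier in electronic energy above the complex of the two partners at B3LYP-D3(BJ)/def2-SVP in the gas phase. On the same geometries, the second computed value beside it is an 18.6 kcal/mol barrier in electronic energy above the complex of the two partners at ωB97M-V/def2-TZVP//B3LYP-D3(BJ)/def2-SVP in the gas phase.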